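`CC(C)(C)O[C@:4]1(C)[CH:6]=[CH:1][CH2:2]1>>CC(C)(C)O/[C:4](C)=[CH:6]/[CH:1]=[CH2:2]`

`C[C@@:4]1(Oc2ccccc2)[CH:6]=[CH:1][CH2:2]1>>C/[C:4](Oc1ccccc1)=[CH:6]\[CH:1]=[CH2:2]`

The pair shown is made of two reactions of a single class: from left to right as drawn, an electrocyclic ring opening of a cyclobutene each time.

Both reactions work on the same four carbons, C4, C6, C1 and C2, and each has a methyl group on C4. On the left-hand side of the tert-butoxy member and of the phenoxy member alike stands a cyclobutene: a four-membered ring with its double bond between C6 and C1 and a plain methylene at C2. On the right-hand side stands an open chain, a diene running C4, C6, C1, C2, with C2 as its methylene end. The ring bond C4-C2 breaks, so the ring is gone. C4-C6 rises to a double bond, C1-C2 rises to a double bond, and C6-C1 drops to a single bond.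

The one group changed is the one on C4: tert-butoxy in the tert-butoxy member, phenoxy in the phenoxy member. Its oxygen is bonded directly to C4 on both sides, so the group stands on an atom whose bonds change. On the left-hand side that atom is one end of the bond that breaks; on the right-hand side it is one end of the diene. The two groups part company beyond that oxygen, which carries a tertiary carbon with three methyl groups in one member and a benzene ring in the other.

Reaction energies are ranked with their signs, the more negative being the lower, and not ranked at 1.0 kcal/mol or less apart; what is compared throughout is the reaction energy at B3LYP-D3(BJ)/def2-SVP in the gas phase; neither kind of energy has structures of its own: structures and harmonic frequencies are those of B3LYP-D3(BJ)/def2-SVP; right-hand side less left-hand side, taken between the reactant and the product, each at its lowest located minimum: that is either member's reaction energy; a molecule's zero-point-corrected energy takes in, beside the electronic energy, the energy that its harmonic vibrations keep at absolute zero.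

Taken in electronic energy, the reaction energy is -17.7 kcal/mol in the tert-butoxy member's case and -15.6 kcal/mol in the phenoxy member's: the tert-butoxy member is lower in reaction energy by 2.1 kcal/mol.

The tert-butoxy member has a reaction energy of -18.4 kcal/mol in the zero-point-corrected energy, the phenoxy member one of -16.4 kcal/mol: the tert-butoxy member is lower in reaction energy by 2.0 kcal/mol.

The difference, the phenoxy member's reaction energy less the tert-butoxy member's, is what a formal exchange would cost or give: the phenoxy member's reaction forwards together with the tert-butoxy member's backwards.

From electronic energy to the zero-point-corrected energy, -0.7 kcal/mol is the shift of the tert-butoxy member's reaction energy and -0.8 kcal/mol that of the phenoxy member's; with its sign, the difference is +2.1 kcal/mol before and +2.0 kcal/mol after the change, 0.1 kcal/mol apart.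

For this class the count runs over 177 pairs, which draw on 120 reactions: the median shift of a reaction energy is 0.8 kcal/mol in size, the median change of a difference 0.2 kcal/mol; eight in ten differences change by 0.3 kcal/mol or less; 114 pairs can be ranked in electronic energy, and in the zero-point-corrected energy the ranking is unchanged in 111, reversed in none and lost, as too close, in 3; this pair is part of that count.

Looking ahead to the next pair of this class, take the difference in the zero-point-corrected energy to be its value in electronic energy: within 0.3 kcal/mol of that value eight times out of ten; of the 114 ranked pairs the ranking survives in 111; one reaction energy alone shifts by 0.8 kcal/mol in the median, at least double the 0.2 kcal/mol of a difference; whether the harmonic treatment is right in itself, these counts do not say.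

The rule, applied to this pair, misses by 0.1 kcal/mol, within the 0.3 kcal/mol allowed; the tert-butoxy member stays the lower member, in electronic energy and in the zero-point-corrected energy.

How often such an estimate holds was counted on some computed cases of the class; for further cases it may hold less often.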